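`Clc1ccc([C:8]#[N+:9][S-:7])cc1.C1CC1[C:3]#[CH:5]`

Notes to self: one saddle point, many barriers. On the dipole, a chlorophenyl ring sits on C8, N9 is next to C8 and carries the formal positive charge, and S7 at the other end carries the formal negative charge. On the alkyne, a cyclopropyl ring sits on C3, while C5 carries a hydrogen. The reaction as drawn: `Clc1ccc([C:8]#[N+:9][S-:7])cc1.C1CC1[C:3]#[CH:5]>>Clc1ccc(-[c:8]2[n:9][s:7][cH:5][c:3]2C2CC2)cc1`. As drawn, from left to right, this step is a 1,3-dipolar cycloaddition of a nitrile sulfide to an alkyne. The new bonds are C8-C3 and S7-C5, and the product `Clc1ccc(-c2nscc2C2CC2)cc1` carries a five-membered ring with the two substituted ring carbons side by side.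

How high is the climb, and where does the step end? The forecaster reasoned that the dipole is high in energy and weakly bound, so the barrier should stay low. It also reasoned that joining the cyclopropyl-bearing C3 to the aryl-bearing C8 should cost a little compared with the other pairing. The forecaster expected a strongly downhill step, with two pi bonds traded for two sigma bonds. It judged that the weak sulfur-carbon bond and the adjacent ring substituents should take a little off that release.

Convention for everything below: energies are given in electronic energy at ωB97M-V/def2-TZVP//B3LYP-D3(BJ)/def2-SVP in the gas phase, unless something else is named, and a barrier is counted from the separated molecules. The calculation places the saddle point at a barrier of 11.9 kcal/mol in electronic energy above the separated molecules at ωB97M-V/def2-TZVP//B3LYP-D3(BJ)/def2-SVP in the gas phase. The blind forecast of 12.0 kcal/mol for the barrier in electronic energy above the separated molecules at ωB97M-V/def2-TZVP//B3LYP-D3(BJ)/def2-SVP in the gas phase lies 0.1 kcal/mol over the calculated value and counts as a hit.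

Now the same saddle point through the kinds of energy. The first stop is a barrier of 12.4 kcal/mol in electronic energy with zero-point energy above the separated molecules at ωB97M-V/def2-TZVP//B3LYP-D3(BJ)/def2-SVP in the gas phase. Next comes a barrier of 12.2 kcal/mol in enthalpy above the separated molecules at ωB97M-V/def2-TZVP//B3LYP-D3(BJ)/def2-SVP in the gas phase. The harmonic treatment of the free energy brings a barrier of 23.9 kcal/mol in free energy (harmonic, 1 atm) above the separated molecules at ωB97M-V/def2-TZVP//B3LYP-D3(BJ)/def2-SVP in the gas phase. With the low modes treated after Grimme, the figure is a barrier of 25.1 kcal/mol in free energy (low modes after Grimme, 1 atm) above the separated molecules at ωB97M-V/def2-TZVP//B3LYP-D3(BJ)/def2-SVP in the gas phase. A standard state for the free energy of dissolved molecules is the reference concentration at which each species is counted, a molar concentration as opposed to a gas pressure. On that footing the harmonic treatment has a barrier of 22.0 kcal/mol in free energy (harmonic, 1 M) above the separated molecules at ωB97M-V/def2-TZVP//B3LYP-D3(BJ)/def2-SVP in the gas phase. The Grimme treatment there has a barrier of 23.2 kcal/mol in free energy (low modes after Grimme, 1 M) above the separated molecules at ωB97M-V/def2-TZVP//B3LYP-D3(BJ)/def2-SVP in the gas phase.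

Then the levels, on structures left untouched: with the saddle point and the minima on both sides kept as optimised at B3LYP-D3(BJ)/def2-SVP, the barrier in electronic energy above the separated molecules in the gas phase comes to 8.6 kcal/mol at B3LYP-D3(BJ)/def2-SVP, 12.9 kcal/mol at M06-2X/6-311+G(d,p), 9.8 kcal/mol at PBE0-D3(BJ)/def2-TZVP, 11.5 kcal/mol at ωB97X-D/def2-SVP and 11.9 kcal/mol at ωB97M-V/def2-TZVP. Taking the shifts one at a time, set against B3LYP-D3(BJ)/def2-SVP, PBE0-D3(BJ)/def2-TZVP//B3LYP-D3(BJ)/def2-SVP raises the barrier, counted from the separated molecules, by 1.2 kcal/mol, both in electronic energy in the gas phase. Next, set against B3LYP-D3(BJ)/def2-SVP, ωB97X-D/def2-SVP//B3LYP-D3(BJ)/def2-SVP raises the barrier, counted from the separated molecules, by 2.9 kcal/mol, both in electronic energy in the gas phase. And for the last one, set against B3LYP-D3(BJ)/def2-SVP, M06-2X/6-311+G(d,p)//B3LYP-D3(BJ)/def2-SVP raises the barrier, counted from the separated molecules, by 4.3 kcal/mol, both in electronic energy in the gas phase.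

Last, where the step leads. The path has a -79.0 kcal/mol reaction energy in electronic energy between the minima at the two ends of the path at ωB97M-V/def2-TZVP//B3LYP-D3(BJ)/def2-SVP in the gas phase. The geometry's level has a -70.1 kcal/mol reaction energy in electronic energy between the minima at the two ends of the path at B3LYP-D3(BJ)/def2-SVP in the gas phase. The separate molecules have a -85.7 kcal/mol reaction energy in electronic energy between the separate, relaxed molecules of the two sides at ωB97M-V/def2-TZVP//B3LYP-D3(BJ)/def2-SVP in the gas phase. The blind forecast of -58.0 kcal/mol for the reaction energy in electronic energy between the separate, relaxed molecules of the two sides at ωB97M-V/def2-TZVP//B3LYP-D3(BJ)/def2-SVP in the gas phase lies 27.7 kcal/mol over the calculated value.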